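`n1(CCCCC)c(-c2ccccc2)cc([c:7]([NH:1][C:2](=[O:4])[CH:5]2[CH2:3]CCCC2)c1)=O`

Look first at what flanks the bond you asked about: carbonyl carbon C2 holds O4 and the cyclohexane ring through C5, while nitrogen N1 holds H1 and the pyridone ring through C7. Keep those neighbours in view. The whole molecule is this:

`n1(CCCCC)c(-c2ccccc2)cc([c:7]([NH:1][C:2](=[O:4])[CH:5]2[CH2:3]CCCC2)c1)=O`

The pyridone ring also carries a pentyl chain on its own nitrogen, a phenyl ring on the carbon beside that nitrogen, and its carbonyl group on the carbon beside C7. The moving part is C2-N1, the link between the amide carbonyl carbon and the amide nitrogen. The step is a rotation about the carbon-nitrogen bond in an N-aryl amide. Before the turn C7 stands on the side of O4, and after the turn H1 does. Behind coordinates and energies stands the neural network potential OrbMol v2.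

A forecaster was given a note on the starting form, the drawing and the kind of step, and no number. It took the start for a planar, well-conjugated amide, with H1 reaching toward the pyridone oxygen and O4 able to touch a neighbouring ring hydrogen. It judged the end form clearly higher, as the pyridone ring now met the cyclohexyl group at C5 and had to twist, and the weak contact to O4 was lost, though the hydrogen bond from H1 to the pyridone oxygen could largely survive and soften the penalty. For the barrier it looked to the broken link between nitrogen and carbonyl, and it reasoned that the electron-rich ring carbon C7 competed only weakly for the nitrogen's electrons, which kept that link fairly strong. A weakened hydrogen bond at the top added a little, the bulky groups destabilised the planar start slightly, and it settled somewhat below simple alkyl amides. At the saddle point it pictured a pyramidal nitrogen and a C2-N1 link that had become almost a single bond.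

Now the calculation answers. OrbMol v2 imitates ωB97M-V/def2-TZVPD. C2-N1 moves from 1.36 Å through 1.44 Å at the saddle to 1.38 Å. For the axis at the saddle point the guess, 1.44 Å, equals what was computed. Before the turn the total of the bond angles around N1 is 360°, at the saddle point about 340°, after the turn 359°. C2-O4 moves from 1.22 Å before the turn to 1.20 Å at the saddle point and to 1.22 Å after the turn. The dihedral angle O4-C2-N1-H1 moves from about 180° through 64° at the transition state to about 5°. Before the turn the torsion angle O4-C2-N1-C7 is about 0°, at the saddle point -66°, after the turn about 170°. At the transition state C7 and H1 straddle the carbonyl plane and lean toward O4. A turn about C2-C5 comes with the motion. The dihedral angle N1-C2-C5-C3 moves from about 145° before the turn to -177° at the saddle point and to about -75° after the turn.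

How much does the turn cost? Barriers start from the starting minimum, as gas-phase electronic energy. The calculation gives a barrier of 19.7 kcal/mol. The path was followed from one starting conformer. On the barrier the forecaster named 17.0 kcal/mol, which is 2.7 kcal/mol too low. The second minimum sits 8.6 kcal/mol above the first. That leaves 11.1 kcal/mol for the reverse step. On the end minus the start the forecaster named 4.5 kcal/mol, which is 4.1 kcal/mol too low. Just one of the two paths over the top was calculated.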